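The forecaster thought at once of a hydrogen shift around a cyclopentadiene ring. The reactant `N#CC[CH:2]1[CH:3]=[CH:6][CH:4]=[CH:5]1` is a five-membered carbon ring with two double bonds and one saturated carbon, C2. That carbon bears the hydrogen H2 and a cyanomethyl group. In the product `N#CC[C:2]1=[CH:3][CH:6]=[CH:4][CH2:5]1` the hydrogen stands on the neighbouring ring carbon C5, and C2 has become an alkene carbon that still carries the cyanomethyl group. As drawn, H2-C2 breaks and H2-C5 forms. In the same step C2-C3 rises to a double bond and C3-C6 drops to a single bond. Likewise C6-C4 rises to a double bond and C4-C5 drops to a single bond.

The forecaster pictured a cyclic transition state in which the hydrogen would bridge both carbons. It reasoned that the ring already keeps the two carbons close, so that the carbon framework should need only a small reorganisation. The forecaster judged the cyano group to be insulated by its methylene, and it expected the substituent to change the barrier only slightly from that of the parent ring. The forecaster argued that the product should be somewhat stabilised by the extra substituent on its double bond. From this small driving force it expected the breaking bond to be marginally shorter than the forming one at the saddle point. Both partial bonds were expected to be stretched beyond a normal bond from carbon to hydrogen. In the forecaster's view the bridging character of the shift would dominate the geometry, and the transition state was guessed to be central.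

The geometry comes first. The bond that has to give way is found in the optimised structure as H2-C2 at 1.11 Å at the reactant end of the path. At the saddle point the calculation has H2-C2 at 1.32 Å at the transition state. On this length, the forecast of 1.38 Å for H2-C2 is 0.06 Å longer than the calculated value and counts as a hit. The new bond appears in the same structure as H2-C5 at 1.32 Å, and once the shift is complete it is found as H2-C5 at 1.11 Å at the product end of the path. The blind forecast of 1.42 Å for H2-C5 at the transition state is 0.10 Å longer than the calculated value and counts as a hit.

How far has each bond come at that point? For what comes next, the bond orders are of Wiberg's kind, in the IAO basis and the charges are IAO charges, at B3LYP-D3(BJ)/def2-SVP. The migrating hydrogen shows a bond order of 0.43 for H2-C2 at the transition state and a bond order of 0.44 for H2-C5. Around the ring, the four carbon-carbon bonds that trade places show a bond order of 1.34 for C2-C3, a bond order of 1.46 for C3-C6 and a bond order of 1.45 for C6-C4, and the fourth shows a bond order of 1.37 for C4-C5. In terms of progress, H2-C2 stands at 52% of its change in bond order, and H2-C5 stands at 48% of its change in bond order. As for where the saddle point lies along the path, the blind forecast that the transition state would be central holds: this is a central transition state.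

The hydrogen itself can be followed through its charge. The calculation assigns H2 with a charge of 0.16 e at the reactant end of the path and H2 with a charge of 0.25 e at the transition state.

What remains is the height of the saddle point. The convention for the energies is this: barriers are counted from the minimum at the reactant end of the path; unless something else is named they are given in electronic energy, in the gas phase, at ωB97X-D/def2-TZVP//B3LYP-D3(BJ)/def2-SVP. The step ends with a reaction energy in electronic energy between the minima at the two ends of the path at ωB97X-D/def2-TZVP//B3LYP-D3(BJ)/def2-SVP in the gas phase that comes to -2.2 kcal/mol. A continuum of acetonitrile was also tried: going from the gas phase to the SMD (solvation model based on density) continuum model of acetonitrile at B3LYP-D3(BJ)/def2-SVP, in electronic energy, moves the barrier, counted from the reactant at its lowest located minimum, by 1.0 kcal/mol, which counts as about the same. The geometry's own method yields a barrier of 26.0 kcal/mol in electronic energy above the minimum at the reactant end of the path at B3LYP-D3(BJ)/def2-SVP in the gas phase. The climb from the reactant minimum comes out as a barrier of 26.5 kcal/mol in electronic energy above the minimum at the reactant end of the path at ωB97X-D/def2-TZVP//B3LYP-D3(BJ)/def2-SVP in the gas phase. Against that number, the blind forecast of 25.0 kcal/mol for the barrier in electronic energy above the minimum at the reactant end of the path at ωB97X-D/def2-TZVP//B3LYP-D3(BJ)/def2-SVP in the gas phase lies 1.5 kcal/mol under the calculated value and counts as a hit.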